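`C[C:3](=[CH2:2])[CH2:6][S@:9](C)=[N:1]C(=O)c1c(F)c(F)c(F)c(F)c1F`

Read the drawing first. S9 carries a methyl group, the doubly bonded N1 and the methylene C6. N1 carries the pentafluorobenzoyl group through its carbonyl carbon. C6 is bonded to C3, which bears a methyl group and a double bond to the terminal methylene C2.

The reaction as drawn: `C[C:3](=[CH2:2])[CH2:6][S@:9](C)=[N:1]C(=O)c1c(F)c(F)c(F)c(F)c1F>>C[C:3]([CH2:2][N:1](C(=O)c1c(F)c(F)c(F)c(F)c1F)[S:9]C)=[CH2:6]`.

The step drawn here, read from left to right, is a [2,3] rearrangement of an allyl sulfilimine to an N-allyl sulfenamide.

Comparing the two ends: C2-N1 forms, C6-S9 breaks, C3-C6 rises to a double bond, and C2-C3 and N1-S9 each drop to a single bond.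

From the structures, the step should run downhill. The forecaster reasoned that a neutral sulfenamide would replace a charge-separated sulfur-nitrogen bond. It argued that the new carbon-nitrogen bond should be stronger than the carbon-sulfur bond lost. The forecaster expected the acyl group to spread the negative charge of N1 and stabilise the reactant, and it reasoned that this would trim the energy released. For the barrier, the weak carbon-sulfur bond was expected to help a compact cyclic transition state. The forecaster argued that the acyl group should make N1 a weaker nucleophile, and that this should add to the barrier.

Now the numbers, and first the convention for them. Unless something else is named, an energy here is an electronic energy at ωB97M-V/def2-TZVP on geometries from B3LYP-D3(BJ)/def2-SVP in the gas phase and a barrier is counted from the reactant at its lowest located minimum.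

For this saddle point, the calculation arrives at a barrier that comes to 25.7 kcal/mol above the reactant at its lowest located minimum, in electronic energy at ωB97M-V/def2-TZVP//B3LYP-D3(BJ)/def2-SVP in the gas phase. The blind forecast of 23.0 kcal/mol for the barrier in electronic energy above the reactant at its lowest located minimum at ωB97M-V/def2-TZVP//B3LYP-D3(BJ)/def2-SVP in the gas phase turned out 2.7 kcal/mol too low.

A saddle point is one structure, and there are several ways of quoting its height, so I go through them one kind of energy at a time. Zero-point energy is the vibrational energy that a molecule keeps even in its lowest vibrational state. With that term included, the step has a barrier that comes to 24.7 kcal/mol above the reactant at its lowest located minimum, in electronic energy with zero-point energy at ωB97M-V/def2-TZVP//B3LYP-D3(BJ)/def2-SVP in the gas phase. Enthalpy brings a barrier that comes to 24.4 kcal/mol above the reactant at its lowest located minimum, in enthalpy at ωB97M-V/def2-TZVP//B3LYP-D3(BJ)/def2-SVP in the gas phase. Next comes the harmonic treatment, with a barrier that comes to 25.9 kcal/mol above the reactant at its lowest located minimum, in free energy (harmonic, 1 atm) at ωB97M-V/def2-TZVP//B3LYP-D3(BJ)/def2-SVP in the gas phase. Treating the low modes after Grimme gives a barrier that comes to 25.2 kcal/mol above the reactant at its lowest located minimum, in free energy (low modes after Grimme, 1 atm) at ωB97M-V/def2-TZVP//B3LYP-D3(BJ)/def2-SVP in the gas phase.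

Then the standard state, harmonic treatment first. Here the step has a barrier that comes to 25.9 kcal/mol above the reactant at its lowest located minimum, in free energy (harmonic, 1 M) at ωB97M-V/def2-TZVP//B3LYP-D3(BJ)/def2-SVP in the gas phase. The low-mode treatment brings a barrier that comes to 25.2 kcal/mol above the reactant at its lowest located minimum, in free energy (low modes after Grimme, 1 M) at ωB97M-V/def2-TZVP//B3LYP-D3(BJ)/def2-SVP in the gas phase.

Last, where the step leads. The path ends in a reaction energy that comes to -16.5 kcal/mol between the minima at the two ends of the path, in electronic energy at ωB97M-V/def2-TZVP//B3LYP-D3(BJ)/def2-SVP in the gas phase. The geometry method gives a reaction energy that comes to -24.5 kcal/mol between the minima at the two ends of the path, in electronic energy at B3LYP-D3(BJ)/def2-SVP in the gas phase. The two species give a reaction energy that comes to -20.3 kcal/mol between the reactant and the product, each at its lowest located minimum, in electronic energy at ωB97M-V/def2-TZVP//B3LYP-D3(BJ)/def2-SVP in the gas phase. The blind forecast of -18.0 kcal/mol for the reaction energy in electronic energy between the reactant and the product, each at its lowest located minimum at ωB97M-V/def2-TZVP//B3LYP-D3(BJ)/def2-SVP in the gas phase turned out 2.3 kcal/mol too high.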